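What sits on the reacting atoms, before any energy is asked for? Start with `Cl[C:6]#[N+:2][N-:7]c1ccccc1`. C6 at one end carries a chlorine, N7 at the other end carries a phenyl ring, and N2 stands between them with a formal positive charge, while N7 bears the formal negative charge. Then take `Cl[C:1]#[CH:8]`. C1 carries a chlorine, C8 carries a hydrogen, and a triple bond joins the two. The ends C6 and N7 must each find one alkyne carbon, so a five-membered ring closes. Which carbon goes to which end? There are exactly two answers.

One answer is `Cl[C:6]#[N+:2][N-:7]c1ccccc1.Cl[C:1]#[CH:8]>>Cl[c:6]1[n:2][n:7](-c2ccccc2)[c:1](Cl)[cH:8]1`. Here C6-C8 forms and N7-C1 forms, and the product `Cl[c:6]1[cH:8][c:1](Cl)[n:7](-c2ccccc2)[n:2]1` has the chlorine-bearing alkyne carbon on N7, beside the phenyl ring. This is the substituted carbon at nitrogen path. The other answer is `Cl[C:6]#[N+:2][N-:7]c1ccccc1.Cl[C:1]#[CH:8]>>Cl[c:6]1[n:2][n:7](-c2ccccc2)[cH:8][c:1]1Cl`. Here C6-C1 forms and N7-C8 forms, and the product `Cl[c:1]1[cH:8][n:7](-c2ccccc2)[n:2][c:6]1Cl` has that same carbon joined to C6, its chlorine next to the chlorine of C6. This is the substituted carbon at carbon path. Nothing breaks as drawn: in both products C6 stays joined to N2, N2 to N7, and C1 to C8.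

What could be foretold from these drawings alone? The forecaster reasoned that the chlorine on C6 would sharpen the electrophilic character of that carbon. It reasoned that the phenyl on N7 would keep that end nucleophilic. The forecaster thought that the chlorine of the alkyne would donate into the triple bond and leave C8 with the greater electron density. C1 should then be the electron-poor site. The forecaster argued that matching C6 with C8 and N7 with C1 would give the better overlap. The forecaster judged that a chlorine beside the phenyl would be a minor penalty next to this electronic matching. The forecaster expected that the substituted carbon at nitrogen path would have the lower barrier.

Energies need a convention: the level is ωB97M-V/def2-TZVP//B3LYP-D3(BJ)/def2-SVP in the gas phase, the energies are given in electronic energy and a barrier is counted from the separated molecules, unless something else is named. The blind forecast that the substituted carbon at nitrogen path would have the lower barrier does not hold: the barrier in electronic energy above the separated molecules at ωB97M-V/def2-TZVP//B3LYP-D3(BJ)/def2-SVP in the gas phase on the substituted carbon at nitrogen path, 5.8 kcal/mol, and that on the substituted carbon at carbon path, 6.6 kcal/mol, are about the same.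

Two numbers need two structures behind them. What does each saddle point look like? In each, the reacting atoms form a ring of five atoms. How far apart are the partners on the substituted carbon at nitrogen path? The saddle point shows lengths of 2.37 Å for C6-C8 and 2.59 Å for N7-C1 at the transition state of the substituted carbon at nitrogen path. A length is one measure of a forming bond, and the other needs a definition: by bond order is meant the Wiberg bond order in the IAO basis, at B3LYP-D3(BJ)/def2-SVP. C6-C8 has made 14% of its change in bond order at the transition state of the substituted carbon at nitrogen path, and N7-C1 has made 10% of its change in bond order. Is one of the two new bonds out in front? At the transition state of the substituted carbon at nitrogen path, C6-C8 and N7-C1 are about equally far along.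

Does the rival saddle point look any different? It has lengths of 2.37 Å for C6-C1 and 2.53 Å for N7-C8 at the transition state of the substituted carbon at carbon path. C6-C1 has made 15% of its change in bond order, and N7-C8 has made 12% of its change in bond order. The same question applies here: at the transition state of the substituted carbon at carbon path, C6-C1 and N7-C8 are about equally far along. And where along the way do these two structures stand? The transition state is early in both paths.

Is the gap between the two barriers wide enough to rank the paths? The barrier in electronic energy above the separated molecules at ωB97M-V/def2-TZVP//B3LYP-D3(BJ)/def2-SVP in the gas phase of the substituted carbon at carbon path and that of the substituted carbon at nitrogen path lie 0.8 kcal/mol apart, which counts as about the same. Can either path be named on this evidence? The substituted carbon at nitrogen path and the substituted carbon at carbon path lie too close to name a winner.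

The same two saddle points also have energies from the method that optimised them. There, the barrier in electronic energy above the separated molecules at B3LYP-D3(BJ)/def2-SVP in the gas phase on the substituted carbon at carbon path, 3.0 kcal/mol, is higher than that on the substituted carbon at nitrogen path, 1.6 kcal/mol. What remains is the other end of each path, the two ring products. The reaction energy in electronic energy between the separate, relaxed molecules of the two sides at ωB97M-V/def2-TZVP//B3LYP-D3(BJ)/def2-SVP in the gas phase on the substituted carbon at nitrogen path, -119.9 kcal/mol, and that on the substituted carbon at carbon path, -120.5 kcal/mol, are about the same.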